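`CO[C:4]([CH:9]=[CH2:1])=[CH2:6].FC(F)(F)[CH:7]=[O:8]`

Notes to self on the bonds, so I can find this again. Two bonds have to be made: C1-C7 forms and C6-O8 forms. Three drawn double bonds give way: C1-C9 drops to a single bond, C4-C6 drops to a single bond, and C7-O8 drops to a single bond. In between, C9-C4 rises to a double bond.

The partners are `CO[C:4]([CH:9]=[CH2:1])=[CH2:6]`, which has the methoxy group on C4, and `FC(F)(F)[CH:7]=[O:8]`, which has the trifluoromethyl group on C7. C1 and C6 are the two methylene ends of the four-carbon chain C1, C9, C4, C6. Joining them to C7 and O8 closes a ring of six atoms, so the product is `CO[C:4]1=[CH:9][CH2:1][C@H:7](C(F)(F)F)[O:8][CH2:6]1`. In it C7 is a stereocentre with the trifluoromethyl group, and the methoxy group stays on C4, now at the ring double bond.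

Bookkeeping on the energies: what follows is electronic energy at B3LYP-D3(BJ)/def2-SVP in the gas phase wherever nothing else is named, with each barrier counted from the separated molecules. The saddle point and the minima on both sides were optimised there; every other functional is a single point on those structures.

How high is the climb at the level of the geometries? The calculation gives a barrier of 15.5 kcal/mol in electronic energy above the separated molecules at B3LYP-D3(BJ)/def2-SVP in the gas phase. And what is released? The calculation gives a reaction energy of -35.8 kcal/mol in electronic energy between the separate, relaxed molecules of the two sides at B3LYP-D3(BJ)/def2-SVP in the gas phase.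

How much does the number move when the functional is swapped? I go through them one by one, starting with the same functional minus its correction term. For that one, going from B3LYP-D3(BJ)/def2-SVP to B3LYP/def2-SVP//B3LYP-D3(BJ)/def2-SVP, in electronic energy in the gas phase, raises the barrier, counted from the separated molecules, by 6.6 kcal/mol. Its value for the whole reaction is a reaction energy of -30.4 kcal/mol in electronic energy between the separate, relaxed molecules of the two sides at B3LYP/def2-SVP//B3LYP-D3(BJ)/def2-SVP in the gas phase.

Next functional: going from B3LYP-D3(BJ)/def2-SVP to M06-2X/def2-SVP//B3LYP-D3(BJ)/def2-SVP, in electronic energy in the gas phase, raises the barrier, counted from the separated molecules, by 3.7 kcal/mol. For the whole reaction it gives a reaction energy of -42.5 kcal/mol in electronic energy between the separate, relaxed molecules of the two sides at M06-2X/def2-SVP//B3LYP-D3(BJ)/def2-SVP in the gas phase.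

Third functional: going from B3LYP-D3(BJ)/def2-SVP to ωB97X-D/def2-SVP//B3LYP-D3(BJ)/def2-SVP, in electronic energy in the gas phase, raises the barrier, counted from the separated molecules, by 4.0 kcal/mol. For the whole reaction it gives a reaction energy of -41.5 kcal/mol in electronic energy between the separate, relaxed molecules of the two sides at ωB97X-D/def2-SVP//B3LYP-D3(BJ)/def2-SVP in the gas phase.

All four barriers in one line for quick look-up: with the saddle point and the minima on both sides kept as optimised at B3LYP-D3(BJ)/def2-SVP, the barrier in electronic energy above the separated molecules in the gas phase comes to 22.0 kcal/mol at B3LYP/def2-SVP, 19.1 kcal/mol at M06-2X/def2-SVP, 19.5 kcal/mol at ωB97X-D/def2-SVP and 15.5 kcal/mol at B3LYP-D3(BJ)/def2-SVP.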